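Which bonds have to be made and broken in `Fc1ccccc1[C:6]#[N+:5][S-:9].c1coc([CH:7]=[CH2:3])n1>>Fc1ccccc1[C:6]1=[N:5][S:9][CH2:3][C@H:7]1c1ncco1`? As drawn, from left to right, this step is a 1,3-dipolar cycloaddition of a nitrile sulfide to an alkene. Two bonds form, C6-C7 and S9-C3, and you will find none that breaks outright. What changes besides is bond order: C6-N5 is drawn as a triple bond on the left and a double bond on the right, and C7-C3 drops to a single bond.

Now take the partners one at a time. What is `Fc1ccccc1[C:6]#[N+:5][S-:9]`? It is a chain of three atoms, C6, N5 and S9, with a positive formal charge drawn on N5 and a negative formal charge on S9. C6 carries a benzene ring, and that ring holds a fluorine atom on the carbon next to the one bonded to C6. S9 carries nothing beyond N5. And `[CH2:3]=[CH:7]c1ncco1`? It is a vinyl group on an oxazole ring. C7 is the inner carbon of that group: it bears one hydrogen and the ring. C3 is the methylene end, with two hydrogens. The oxazole is a five-membered ring with one oxygen and one nitrogen, and C7 is attached to the ring carbon that stands between those two.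

Which end of the alkene meets which end of the chain? As drawn, C6 meets C7 and S9 meets C3. What is new in `Fc1ccccc1[C:6]1=[N:5][S:9][CH2:3][C@H:7]1c1ncco1`? You see a five-membered ring of C6, N5, S9, C3 and C7, and it carries no formal charges. C6 bears the fluorinated benzene ring, C7 is a stereocentre bearing hydrogen and the oxazole ring, and C3 is a methylene group bonded to S9. Three atoms of the new ring come from the nitrile sulfide and two from the alkene.

Electronic energies in the gas phase, barriers from the separated molecules; both levels on geometries from B3LYP-D3(BJ)/def2-SVP. At B3LYP-D3(BJ)/def2-SVP this step's barrier is 2.6 kcal/mol, at ωB97M-V/def2-TZVP 5.9 kcal/mol: a move by +3.3 kcal/mol. Over 453 steps of the class, computed alike, that change has a median of +5.1 kcal/mol; its middle eight tenths run from +4.1 kcal/mol to +6.2 kcal/mol: this step lies under the lower end of that span. A next step of this class computed alike: its barrier at B3LYP-D3(BJ)/def2-SVP plus the class's median, give or take 1.1 kcal/mol, is what to expect at ωB97M-V/def2-TZVP: it held in eight of ten or more of these steps. Held against this step: the sum, 7.7 kcal/mol, lies 1.8 kcal/mol from the barrier at ωB97M-V/def2-TZVP, 5.9 kcal/mol: outside the allowance.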